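In the reactant `O=CN[CH:9](O)[CH2:4][NH2:5]`, C9 bears a hydroxyl group and the nitrogen of a formylamino group, and its neighbour C4 bears an amino group, whose nitrogen is N5. The reaction as drawn is `O=CN[CH:9](O)[CH2:4][NH2:5]>>[NH2+:5]=[CH-:4].O=CN[CH2:9]O`. The class of this step gathers steps that start from one molecule, drawn from two public data sets and recomputed at one level, in each of which, as here, a carbon-hydrogen bond forms, a carbon-carbon bond breaks, a carbon-hydrogen bond breaks and a carbon-nitrogen single bond becomes a double bond. Membership goes by the changing bonds and by which of them share an atom, not by what else the molecule bears; the largest member has 10 non-hydrogen atoms. The reactant is a single open-chain molecule in which one carbon-carbon single bond, C9-C4, joins the two reacting carbons. C9 carries one hydrogen besides its two heteroatoms, C4 carries two hydrogens, one of them H4, and N5 also carries two. Four bonds change in the same step. C4-H4 breaks, C9-C4 breaks and C9-H4 forms, which places H4 on the carbon that bears the hydroxyl group, and C4-N5 rises to a double bond. At the saddle point C9, C4 and H4 form a three-membered ring, and N5 lies outside that ring. Two molecules result. In `O=CN[CH2:9]O`, C9 now bears two hydrogens in place of its bond to C4. In `[CH-:4]=[NH2+:5]`, C4 bears one hydrogen and a formal negative charge, and N5 bears a formal positive charge. One level throughout, B3LYP-D3(BJ)/def2-SVP, gas phase, geometries and harmonic frequencies included; in this class one molecule passes through the saddle point; each barrier is taken from the minimum at the reactant end of the path. The zero-point energy is the vibrational energy left at absolute zero; the saddle point's share less the starting point's is added to the electronic barrier. With zero-point energy the barrier of this step reads 71.6 kcal/mol, in electronic energy 76.5 kcal/mol: they differ by the correction, -4.9 kcal/mol. The class is counted over 89 steps: their median correction is -5.0 kcal/mol, and four in five of them fall between -5.6 kcal/mol and -4.2 kcal/mol; the step told here lies inside that range. A margin of 0.8 kcal/mol around the electronic barrier less 5.0 kcal/mol took in at least four in five of these steps: keep it for a further step. For this step the median correction gives 71.5 kcal/mol, the computed barrier 71.6 kcal/mol: a gap of 0.1 kcal/mol, inside the margin. On the same geometries the more reliable ωB97M-V/def2-TZVP gives this step an electronic barrier of 84.7 kcal/mol.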